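`C[C:8]1(C)[CH:1]=[CH:9][C:2](c2cccnc2)=[CH:7][S:6]1`

Start with what sits on the atoms that react: C8, the saturated ring carbon bonded to S6, carries two methyl groups, C2 carries a pyridine ring, and C1, C9 and C7 each carry one hydrogen. The reaction as drawn is `C[C:8]1(C)[CH:1]=[CH:9][C:2](c2cccnc2)=[CH:7][S:6]1>>C[C:8](C)=[CH:1]/[CH:9]=[C:2](/c1cccnc1)[CH:7]=[S:6]`. The step drawn here, read from left to right, is a six-electron ring opening of a 2H-thiopyran, in which the bond from sulfur to the saturated ring carbon breaks, to an open-chain thiocarbonyl compound with a cis middle double bond. What is the reactant? You have a six-membered ring of five carbons and one sulfur, with double bonds at C1-C9 and C2-C7, and with S6 held by single bonds to C7 and C8. Which bond breaks? S6-C8 breaks, and the ring opens. What happens along the chain? C8-C1 rises to a double bond, C1-C9 drops to a single bond, C9-C2 rises to a double bond, C2-C7 drops to a single bond, and S6-C7 rises to a double bond. What does the product bear at its two ends? At one end, C8 is an alkene carbon with two methyl groups; at the other, S6 is a terminal thiocarbonyl sulfur on C7.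

Barriers from the reactant at its lowest located minimum, in electronic energy, in the gas phase, on geometries optimised at B3LYP-D3(BJ)/def2-SVP. 23.5 kcal/mol at B3LYP/def2-SVP, 23.6 kcal/mol at B3LYP-D3(BJ)/def2-SVP: this step's barrier moves by +0.1 kcal/mol between the two. For that change the class's median is +0.1 kcal/mol over 290 steps computed alike; eight of ten lie between -0.1 kcal/mol and +0.5 kcal/mol; this step lies inside that span. In the median the class hardly moves, by +0.1 kcal/mol: what matters is the allowance; take the barrier at B3LYP/def2-SVP of a next step computed alike and add the median of its class; the barrier at B3LYP-D3(BJ)/def2-SVP should lie within 0.4 kcal/mol of that: eight of ten or more of the counted steps lay inside. On this step itself the barrier at B3LYP/def2-SVP lies 0.1 kcal/mol from the one at B3LYP-D3(BJ)/def2-SVP; the median added brings it to 23.6 kcal/mol, 0.0 kcal/mol away: within the allowance. This step is itself among the 290 steps counted. With the geometries unchanged, a better level, ωB97M-V/def2-TZVP, gives this step a barrier of 31.8 kcal/mol.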